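We begin at the reactant end of the path, with the reaction as drawn: `C[C:6]1(C)[CH:7]=[CH:5][CH:9]=[C:4](c2ccc([N+](=O)[O-])cc2)[S:2]1>>C[C:6](C)=[CH:7]/[CH:5]=[CH:9]\[C:4](c1ccc([N+](=O)[O-])cc1)=[S:2]`. The reactant on the left is built on a six-membered ring that holds one sulfur atom. Going round that ring from sulfur, the atoms are S2, C4, C9, C5, C7 and C6. C6 is the saturated ring carbon and carries two methyl groups; C4 carries a phenyl ring with a nitro group para to the point of attachment. Two double bonds stand in the ring, C7-C5 and C9-C4, and S2 has single bonds to C4 and C6. On the right, the ring is gone: S2 is bonded to C4 alone, and the chain runs from C6 through C7, C5 and C9 to C4.

The step drawn here, read from left to right, is a six-electron ring opening of a 2H-thiopyran, in which the bond from sulfur to the saturated ring carbon breaks, to an open-chain thiocarbonyl compound with a cis middle double bond.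

Reading the two drawings against each other, one bond breaks, S2-C6. S2-C4 rises to a double bond, and C6-C7 and C5-C9 each rise to a double bond as well. C7-C5 drops to a single bond, and C9-C4 drops to a single bond. The two methyl groups stay on C6 and the nitrophenyl group stays on C4 in both drawings. That much can be read from the structures; the course of these changes along the path and its energy are for the calculation to tell.

What follows is electronic energy at B3LYP-D3(BJ)/def2-SVP in the gas phase wherever nothing else is named, with each barrier counted from the minimum at the reactant end of the path. Throughout, the bond orders are of Wiberg's kind, in the IAO basis.

The bond to follow is the one that breaks, S2-C6. In the calculation, at 3% of the stretch of the path in which the bonds change the electronic energy at B3LYP-D3(BJ)/def2-SVP in the gas phase is 7.2 kcal/mol above the minimum at the reactant end of the path, with S2-C6 at 2.00 Å (bond order 0.89).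

Where on the path does S2-C6 reach the midpoint of its change? S2-C6 is half changed at 53% of the stretch of the path in which the bonds change.

Where does the transition state lie? The transition state comes at 70% of that stretch. Judged by how far the bond change has come at the transition state, 74% (under 40% early, over 60% late), the transition state is late; the per cent of the stretch says where it lies on the way, which is another measure.

The atoms to look at next are again S2 and C6. On the computed path, at 75% of the stretch of the path in which the bonds change the electronic energy at B3LYP-D3(BJ)/def2-SVP in the gas phase is 23.5 kcal/mol above the minimum at the reactant end of the path, with S2-C6 at 2.70 Å (bond order 0.22). At 75% of that stretch the path is not yet at its end: the energy there lies 6.3 kcal/mol above the minimum at the product end of the path. The step as a whole carries a reaction energy in electronic energy between the minima at the two ends of the path at B3LYP-D3(BJ)/def2-SVP in the gas phase that comes to 17.2 kcal/mol.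

How high is the climb from the reactant end? The calculation gives a barrier in electronic energy above the minimum at the reactant end of the path at B3LYP-D3(BJ)/def2-SVP in the gas phase that comes to 23.6 kcal/mol. Beside it stands a barrier in electronic energy above the minimum at the reactant end of the path at ωB97M-V/def2-TZVP//B3LYP-D3(BJ)/def2-SVP in the gas phase that comes to 31.2 kcal/mol.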